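The groups on the reacting atoms can be read straight from the drawing: `C[N-:7][N+:1]#[C:3]c1ccc(F)cc1.C[C:9]#[CH:4]>>C[n:7]1[n:1][c:3](-c2ccc(F)cc2)[c:9](C)[cH:4]1`. The step drawn here, read from left to right, is a 1,3-dipolar cycloaddition of a nitrile imine to an alkyne. The nitrile imine is a chain of three atoms, C3, N1 and N7. A methyl group sits on N7, which carries the negative formal charge. N1, in the middle, carries the positive formal charge and has a triple bond to C3, and C3 bears a para-fluorophenyl group. The alkyne is propyne: its inner carbon C9 bears a methyl group, and its end carbon C4 bears a hydrogen. Two bonds form. C3-C9 joins the aryl-bearing carbon of the nitrile imine to the methyl-bearing carbon of the alkyne, and N7-C4 joins the methyl-bearing nitrogen to the end carbon of the alkyne. C9-C4 and C3-N1, each triple as drawn, become bonds of a new ring. The product is a pyrazole, a ring of five atoms, with methyl groups on N7 and C9, the aryl group on C3, a hydrogen on C4 and no substituent on N1. Barriers from the separated molecules, in electronic energy, in the gas phase, on geometries optimised at B3LYP-D3(BJ)/def2-SVP. 12.5 kcal/mol at B3LYP/def2-SVP, 5.8 kcal/mol at B3LYP-D3(BJ)/def2-SVP: this step's barrier moves by -6.7 kcal/mol between the two. The 112 steps of its class computed alike show -6.0 kcal/mol in the median for that change, eight of ten between -7.6 kcal/mol and -4.8 kcal/mol: this step lies inside that span. For a next step of this class computed alike: add the class's median to the barrier at B3LYP/def2-SVP and allow for 1.6 kcal/mol: in eight of ten or more of these steps the sum lay that near the barrier at B3LYP-D3(BJ)/def2-SVP. If nothing is added, this step's barrier at B3LYP/def2-SVP is 6.7 kcal/mol off the one at B3LYP-D3(BJ)/def2-SVP; once the median is added the distance is 0.7 kcal/mol (the sum: 6.5 kcal/mol): within the allowance. This step is itself among the 112 steps counted.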